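You have this step on the board in front of you: `COc1cc2c(c(OC)c1OC)-c1cc3cc(CCO)oc3cc1[C@H]([OH:7])CC2.CC(C)[C:4](=O)[n+:6]1ccc(N2CCCC2)cc1.CC(C)C(=O)[O-:1]>>COc1cc2c(c(OC)c1OC)-c1cc3cc(CCO)oc3cc1[C@H]([O:7][C:4](=O)C(C)C)CC2.CC(C)C(=O)[OH:1].c1c[n:6]ccc1N1CCCC1`. The forecaster thought that O7 should attack the carbonyl carbon C4 while the isobutyrate oxygen O1 should take H7 as a base. The forecaster saw the drawings, the changing bonds, the method and what was asked, but no number. Read the left side of the arrow with me: N6 carries the formal positive charge and is bonded to C4, O7 bears H7, and O1 carries the formal negative charge. On the right, C4 is bonded to O7, the former H7 is bonded to O1, and the ring with N6 is neutral.

What would all this cost you in energy? The forecaster expected a tight ion pair in the gas phase, and it reasoned that this strong binding would set the reference low. The forecaster argued that charges would not separate on approaching the saddle point. The pyridinium should be an excellent electrophile and leaving group. The forecaster reasoned that the pyrrolidine group would stabilise the cation and temper its electrophilicity. The forecaster judged that reorganising the ion pair and bending the carbonyl out of conjugation would make up the barrier.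

And what should the saddle point look like? The forecaster reasoned that an alkoxide-like oxygen would not be viable without the base. The forecaster concluded that proton transfer should be advanced there. The forecaster argued that the greater acidity of carboxylic acids over alcohols should put H7 nearer O1 than O7, but that reason is mistaken as it stands, since the acidity difference by itself favours keeping H7 on O7. The forecaster expected O7-C4 to be forming and long compared with a normal single bond, since the strongly electrophilic carbonyl should give a fairly early approach of the heavy atoms.

Now you can open the calculation. As drawn, the step is an acyl transfer from an acyl pyridinium ion to an alcohol, with a carboxylate taking the proton. The origin of both geometries and energies is a neural network potential, OrbMol v2. The potential mimics ωB97M-V with def2-TZVPD. A small network trained on like steps at the potential's target DFT level corrected the electronic energies. The scale is gas-phase electronic energy, from the path's first minimum; at the start of the path the molecules form a single complex.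

What is the barrier, then? The computation shows a 12.0 kcal/mol barrier. The blind forecast of 11.0 kcal/mol for the barrier proved 1.0 kcal/mol too low. The step as a whole comes with an energy change of -11.7 kcal/mol from the first minimum to the last, the products staying together as one complex. Only one starting conformer and arrangement of the partners was followed.

Now look at the new carbon-oxygen bond. The optimised transition state has an O7-C4 distance of 1.89 Å. The forecast of 1.70 Å for O7-C4 proved 0.19 Å too short. In the product you find O7-C4 at 1.36 Å at the product end.

And the bond that breaks at the pyridine nitrogen? Here you have a C4-N6 separation of 1.47 Å at the path's reactant end and C4-N6 at 1.54 Å at the saddle point.

How far have the bonds changed? The Wiberg bond orders stem from GFN2-xTB. The saddle point shows O7-C4 with a bond order of 0.40 in the transition structure and C4-N6 with a bond order of 0.80. Around the hydrogen, you see O7-H7 with a bond order of 0.22 and H7-O1 with a bond order of 0.61.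

What about the lengths around that hydrogen? The reactant has O7-H7 measuring 1.01 Å at the path's reactant end, and the transition state has O7-H7 of length 1.40 Å in the transition state. Finally, take the bond that the carboxylate oxygen makes to the hydrogen. The product has an H7-O1 length of 0.98 Å at the path's product end, and the transition state has an H7-O1 length of 1.08 Å in the transition state. The guess of 1.10 Å for H7-O1 ended up 0.02 Å too long. The electronic energies hold no zero-point energy, while a hydrogen moves in this step. The path ends with the pyridine off the carbon, and a shallow adduct in between cannot be ruled out at the reference level.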